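Student: In `[H]/N=[CH:3]/[O:9]C.[H][H]>>C[OH:9].N=[CH2:3]`, of the four bonds that change, has the bond between the two hydrogen atoms of the dihydrogen molecule come furthest at the transition state?

Tutor: The drawing shows a methyl imidate, with a methoxy group on the imine carbon, beside a dihydrogen molecule, and on the right methanol beside methanimine. C3-Ha forms, O9-Hb forms, Hb-Ha breaks and O9-C3 breaks. The reacting atoms make a ring of four atoms at the transition state. In the calculation each end of the path is one complex in which the molecules lie side by side.

The Wiberg bond orders (IAO basis, at B3LYP-D3(BJ)/def2-SVP) of the bonds that change, each at the reactant end of the path, at the transition state and at the product end: C3-Ha 0.00, 0.40, 0.94; O9-Hb 0.01, 0.48, 0.87; Hb-Ha 0.99, 0.29, 0.00; O9-C3 1.09, 0.65, 0.01.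

For the four bonds of that ring, among the bonds that form or break the one furthest along at the transition state is Hb-Ha, which breaks, at 71% of its change in bond order; the one least far along is O9-C3, which breaks, at 41%. Hb-Ha is the whole of the dihydrogen molecule; O9-C3 ties the methoxy oxygen to the imine carbon. Over the bonds that form or break (C3-Ha, O9-Hb, Hb-Ha and O9-C3) the synchronicity at the transition state comes to 0.87; at 1 all of them would have gone through the same share of their change in bond order.

Again reactant end, transition state, product end of the path: the named atoms' IAO charges, at B3LYP-D3(BJ)/def2-SVP, in e: Ha -0.02, -0.20, 0.13; Hb 0.01, 0.28, 0.34; O9 -0.32, -0.36, -0.53; C3 0.22, 0.16, -0.06.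

Ha is the hydrogen that the imine carbon C3 receives, and of the three places it is at the transition state that Ha is most negative: by 0.18 e against the reactant end of the path, by 0.33 e against the product end. Hb is its former partner, bound to the methoxy oxygen in the methanol of the right-hand side, and the largest shift toward positive charge among the named atoms on the way to the transition state is Hb's: 0.27 e.

The Wiberg orders of an atom's own changing bonds, summed at the reactant end of the path, then at the transition state, then at the product end: Ha (C3-Ha and Hb-Ha): 0.99, 0.69, 0.94, with its lowest value at the transition state; Hb (O9-Hb and Hb-Ha): 1.00, 0.77, 0.87, with its lowest value at the transition state.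

Of every 100 named atoms, in the steps computed for this set as this one was, that have two or more changing bonds and are more negative at the transition state than at either end of the path, the sum of these bonds' orders is lowest at the transition state, by 0.10 or more against both ends, in 95, neither lowest nor highest by that much in 5, and highest in 0; Ha is one of the 95 with the lowest sum at the transition state.

For this exchange across the ring of four atoms the calculation gives a 78.2 kcal/mol barrier in electronic energy above the separated molecules at ωB97M-V/def2-TZVP//B3LYP-D3(BJ)/def2-SVP in the gas phase.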